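`C[C:6](C)=[CH:9]N.N=[C:7]=[O:2]`

What happens to these two molecules in this step, and what is its barrier?

Begin with the drawing, where two methyl groups sit on C6, an amino group and a hydrogen sit on its neighbour C9, and O2 and a nitrogen bearing one hydrogen sit on C7: `C[C:6](C)=[CH:9]N.N=[C:7]=[O:2]>>[H]/N=[C:7]1/[O:2][C:6](C)(C)[C@H:9]1N`. A carbon-carbon bond forms, a carbon-oxygen bond forms, a carbon-carbon double bond becomes a single bond and a carbon-oxygen double bond becomes a single bond: this pattern the step shares with the other members of its class, steps that start from two molecules, all from a public data set, all recomputed at one level. In the steps of one class the same bonds change and the same ones share an atom; the members have at most 10 non-hydrogen atoms.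

One partner, `C[C:6](C)=[CH:9]N`, is an alkene with its double bond between C6 and C9. The other partner, `N=[C:7]=[O:2]`, is isocyanic acid, and its central carbon C7 has one double bond to O2 and one to that nitrogen. The two molecules become joined at two places. The new bond C9-C7 forms between the carbon atoms of the two partners. The new bond C6-O2 forms at the other end of the alkene. C6-C9 drops to a single bond, and C7-O2 drops to a single bond. At the saddle point, C6, C9, C7 and O2 form a ring of four atoms. What is new in the product, `[H]/N=[C:7]1/[O:2][C:6](C)(C)[C@H:9]1N`, is the ring through these atoms: C6 now bears O2, C9 now bears C7 and is drawn as a stereocentre, and C7 has its double bond to nitrogen outside the ring.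

Both barriers count from the separated molecules, at B3LYP-D3(BJ)/def2-SVP in the gas phase, with geometries and harmonic frequencies of that level; in this class two molecules meet at the saddle point. At absolute zero the vibrations still hold energy, the zero-point energy; its change up to the saddle point corrects the electronic barrier. The electronic barrier of this step, 45.2 kcal/mol, becomes 46.4 kcal/mol with zero-point energy: the correction amounts to +1.2 kcal/mol. 181 steps of the class are counted: their median correction is +1.0 kcal/mol, and four of five run from +0.1 kcal/mol to +2.0 kcal/mol; this step's correction lies inside that range. A margin of 1.0 kcal/mol around the electronic barrier plus 1.0 kcal/mol took in at least four in five of these steps: keep it for a further step. Here: 45.2 kcal/mol plus 1.0 kcal/mol makes 46.2 kcal/mol, against 46.4 kcal/mol computed: 0.2 kcal/mol apart, inside the margin.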